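`O=[c:9]1[o:7][c:5](-c2ccccc2Cl)[n:1][s:4]1>>O=[C:9]=[O:7].Clc1ccccc1[C:5]#[N+:1][S-:4]`

`CC(C)(C)[c:5]1[n:1][s:4][c:9](=O)[o:7]1>>CC(C)(C)[C:5]#[N+:1][S-:4].O=[C:9]=[O:7]`

The two reactions drawn here belong to one class: read from left to right, each is a loss of carbon dioxide from a 1,3,4-oxathiazol-2-one to a nitrile sulfide.

Same in both: the reactant has a five-membered ring with one sulfur, one nitrogen, one oxygen and two carbons. Walking round it gives C5, N1, S4, C9, O7 and back to C5, and C9 also carries a carbonyl oxygen outside the ring. The bond changes are the same too: C5-O7 breaks and S4-C9 breaks, which opens the ring in two places, and no bond forms between atoms that start apart. C9 stays attached to O7 and to the carbonyl oxygen, and these three atoms leave as carbon dioxide, with C9-O7 as one of its two double bonds. C5, N1 and S4 stay joined as the nitrile sulfide, drawn with a triple bond at C5-N1, a positive charge on N1 and a negative charge on S4. One group differs, and it sits on C5, directly on a reacting atom, the carbon end of C5-O7. In the 2-chlorophenyl member it is a benzene ring joined to C5 through one ring carbon, with chlorine on the neighbouring ring carbon. In the tert-butyl member it is a quaternary carbon joined to C5 and bearing three methyl groups. Either group stays on C5 in the nitrile sulfide.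

The geometries come from B3LYP-D3(BJ)/def2-SVP for both kinds of energy, the harmonic frequencies from the same level; at 1.0 kcal/mol or less a gap counts as too close to call; the numbers compared are barriers at B3LYP-D3(BJ)/def2-SVP in the gas phase; the two barriers have one kind of zero: the reactant at its lowest located minimum; zero-point-corrected means that the zero-point energy of the harmonic vibrations is added to the electronic energy.

For the 2-chlorophenyl member the barrier in electronic energy is 31.0 kcal/mol, for the tert-butyl member it is 32.1 kcal/mol: the two lie 1.1 kcal/mol apart, and the 2-chlorophenyl member has the lower barrier.

The 2-chlorophenyl member's barrier stands at 29.0 kcal/mol and the tert-butyl member's at 30.1 kcal/mol in the zero-point-corrected energy; the gap is 1.1 kcal/mol, and the lower barrier is the 2-chlorophenyl member's.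

Going from electronic energy to the zero-point-corrected energy, the barrier of the 2-chlorophenyl member moves by -2.0 kcal/mol, that of the tert-butyl member by -2.0 kcal/mol: taken as the tert-butyl member's barrier less the 2-chlorophenyl member's, the gap is +1.1 kcal/mol before the change and after, no move to the tenth.

For the 189 pairs counted in this class, which 157 reactions make up, a single barrier moves by a median of 2.1 kcal/mol, the gap of a pair by a median of 0.1 kcal/mol, signs left aside; eight of ten gaps keep within 0.1 kcal/mol; of the 73 pairs whose gap is called in electronic energy, the order is kept in the zero-point-corrected energy by 69, turned round by none and too close to call for 4; this pair is one of those counted.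

Should a further pair of this class come up, what the gap is in electronic energy serves as the estimate in the zero-point-corrected energy, and 0.1 kcal/mol is what eight of ten keep within; against a gap's 0.1 kcal/mol, a barrier's own median move is 2.1 kcal/mol: twice as much or more; the 0.1 kcal/mol comes from the spread of the gaps' moves and holds nothing of the error of the harmonic treatment.

The gap of this pair moves by 0.0 kcal/mol, which lies within the 0.1 kcal/mol of eight in ten; the order of the two holds, with the 2-chlorophenyl member the lower in electronic energy as in the zero-point-corrected energy.

How often such an estimate holds was counted on some computed cases of the class; for further cases it may hold less often.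

With the geometries unchanged, a better level, ωB97M-V/def2-TZVP, gives electronic barriers of 38.3 kcal/mol for the 2-chlorophenyl member and 38.3 kcal/mol for the tert-butyl member. By those values the two barriers are too close to rank. With zero-point energy, by the same corrections as above, they become 36.3 kcal/mol for the 2-chlorophenyl member and 36.3 kcal/mol for the tert-butyl member, so there the two barriers are too close to rank.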